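Which bonds have to be made and broken in `COC(=O)[C:3](C)=[N+:8]=[N-:9].N#CC[N:1]=[CH2:5]>>COC(=O)[C@:3]1(C)[N:8]=[N:9][N:1](CC#N)[CH2:5]1`? Two bonds form: C3-C5 and N9-N1. C3-N8 drops to a single bond, and C5-N1 drops to a single bond.

What do these atoms carry as drawn? C3 is the carbon of the diazo unit and bears the ester group and a methyl group. N8 is bonded to C3 and has the formal positive charge, and N9 is the terminal nitrogen with the formal negative charge. In the imine, N1 bears the cyanomethyl group and C5 is a methylene end. The product holds a ring of five atoms, C3, N8, N9, N1 and C5, with C3 bonded to C5 and N9 bonded to N1.

The step drawn here, read from left to right, is a 1,3-dipolar cycloaddition of a diazo compound to an imine.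

Where does the saddle point of this step come from, and what does it look like? The saddle point and the minima on both sides were optimised at B3LYP-D3(BJ)/def2-SVP, and every other level here is a single point on those geometries. At the saddle point the reacting atoms form a ring of five atoms. Its shape is s-trans: the non-reacting carbonyl group on C3 has its oxygen on the side of its bond to C3 away from the double bond C3-N8.

How high is that saddle point, and where does the step end? Does either number stay put at another level? Unless the sentence names something else, read every energy as electronic energy at B3LYP-D3(BJ)/def2-SVP in the gas phase and every barrier as measured from the separated molecules. The calculation gives a barrier of 12.1 kcal/mol at B3LYP-D3(BJ)/def2-SVP in the gas phase, in electronic energy, above the separated molecules. The step as a whole comes out with a reaction energy of -21.5 kcal/mol at B3LYP-D3(BJ)/def2-SVP in the gas phase, in electronic energy, between the separate, relaxed molecules of the two sides.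

What does M06-2X/6-31G(d) give on the same geometries? The climb now comes out as a barrier of 13.6 kcal/mol at M06-2X/6-31G(d)//B3LYP-D3(BJ)/def2-SVP in the gas phase, in electronic energy, above the separated molecules. For the whole step, the same geometries yield a reaction energy of -26.3 kcal/mol at M06-2X/6-31G(d)//B3LYP-D3(BJ)/def2-SVP in the gas phase, in electronic energy, between the separate, relaxed molecules of the two sides. How large is the shift in the barrier? Set against B3LYP-D3(BJ)/def2-SVP, M06-2X/6-31G(d)//B3LYP-D3(BJ)/def2-SVP raises the barrier, counted from the separated molecules, by 1.5 kcal/mol; both barriers are in electronic energy in the gas phase.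

And what does ωB97M-V/def2-TZVP give, again on those geometries? Here the climb stands at a barrier of 15.8 kcal/mol at ωB97M-V/def2-TZVP//B3LYP-D3(BJ)/def2-SVP in the gas phase, in electronic energy, above the separated molecules. The whole step has a reaction energy of -24.4 kcal/mol at ωB97M-V/def2-TZVP//B3LYP-D3(BJ)/def2-SVP in the gas phase, in electronic energy, between the separate, relaxed molecules of the two sides. What shift does this leave in the barrier? Set against B3LYP-D3(BJ)/def2-SVP, ωB97M-V/def2-TZVP//B3LYP-D3(BJ)/def2-SVP raises the barrier, counted from the separated molecules, by 3.7 kcal/mol; both barriers are in electronic energy in the gas phase.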